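How high is the barrier to turning this molecule's aryl ring through its neighbour? Start with the drawing: `c1(c[cH:9][c:4](-[n:5]2[c:10]3[n:7]c(C(F)(F)F)c(CN(CCC)CC4CC4)n3c[c:3]2[Cl:1])[c:2]([CH3:6])c1)OC`. The moving part is the bond N5-C4, which joins a substituted benzene ring to a fused pair of aromatic rings that share a bond between C10 and a bridgehead nitrogen. What happens here is the passage of two joined aromatic rings through a common plane. Now follow the substituents around the molecule. On the benzene ring, a methoxy group sits opposite C4. On the fused pair, a trifluoromethyl group stands on the carbon bonded to N7, and the neighbouring carbon carries a methylene arm ending in a tertiary amine with a propyl and a cyclopropylmethyl group. A neural network potential named OrbMol v2 yielded both geometries and energies. What flanks the turning bond? Around N5-C4, C10 belongs to a fused ring, C3 bears a chlorine, C2 bears a methyl group and C9 bears a hydrogen. The drawing gives you these bonds, but it leaves the motion open, and you need to ask about that next. Which atoms meet on the way through? In the flat form C10 lines up with C9, and C3 with C2. How far does the molecule turn? The twist of one ring against the other goes from about 70° in the first minimum to 2° in the transition structure and to about 80° in the second minimum. The torsion C10-N5-C4-C2 is 179° in the transition state. Does the turning bond itself change? N5-C4 is 1.43 Å in the first minimum, 1.47 Å at the saddle and 1.43 Å in the second minimum. What about the angle at C4? The angle N5-C4-C2 reads 129° at the transition state, against 119° in the first minimum and 119° in the second minimum. How tight is each passage? Where C10 passes C9, the nearest approach is N7···H9 at 1.93 Å. Where C3 passes C2, the nearest approach is Cl1···H6 at 2.56 Å. The passage with C10 facing C2 was not computed. What does this route cost you, then? The measure is gas-phase electronic energy, from the starting form, unless noted. The turn carries a barrier of 21.7 kcal/mol in electronic energy and a barrier of 23.3 kcal/mol in free energy at 298 K, Grimme's treatment of low modes. The path was followed from a single starting conformer. And where does it end? The end lies at 0.1 kcal/mol in electronic energy against the start, which counts as level. The free energy of the step at 298 K comes to 0.1 kcal/mol. The potential aims to copy ωB97M-V/def2-TZVPD.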